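The question is which bonds change in the step `CCC[C:1](/[CH:3]=[C:9](/C)[O:7][C:5](C)=O)=[N:6]\C>>CCC/[C:1](=[CH:3]/[C:9](C)=[O:7])[N:6](C)[C:5](C)=O` and how high its barrier is.

C1 carries the propyl chain, is double-bonded to N6 and is singly bonded to C3. N6 carries a methyl group and has C1 as its only other partner. C3 carries one hydrogen and is double-bonded to C9. C9 carries a second methyl group and is singly bonded to O7. O7 links C9 to C5, the carbonyl carbon of an acetyl group. The reactant `CCC[C:1](/[CH:3]=[C:9](/C)[O:7][C:5](C)=O)=[N:6]\C` is an imine and an enol acetate in a single chain, and along that chain the atoms run N6, C1, C3, C9, O7, C5. No atom bears a formal charge.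

In the product `CCC/[C:1](=[CH:3]/[C:9](C)=[O:7])[N:6](C)[C:5](C)=O` the acetyl carbon C5 is bonded to N6, and O7 is the oxygen of a ketone at C9. N6 now carries three carbons: the methyl carbon, C1 and C5. It is an amide nitrogen. C1 still carries the propyl chain and is double-bonded to C3, and C3 is singly bonded to C9. The acetyl group has passed from oxygen to nitrogen along the chain.

One bond forms, N6-C5, and one breaks, O7-C5. The double bonds change place as well: the imine and enol double bonds of the reactant give way to the C1-C3 double bond and the ketone double bond of the product. C3 keeps its one hydrogen. The propyl chain, the methyl groups and the carbonyl oxygen of the acetyl group stay as drawn.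

No structure was relaxed in a solvent: each number there rests on single points at the gas-phase geometries and is set against the gas phase; energies are electronic, at B3LYP-D3(BJ)/def2-SVP, the barrier counted from the minimum at the reactant end of the path; 0.5 kcal/mol or less counts as about the same.

In the calculation the transfer of the acetyl group from O7 to N6 has a barrier of 5.7 kcal/mol in the gas phase.

Acetonitrile lowers the barrier by 2.3 kcal/mol in the conductor-like model and lowers it by 2.2 kcal/mol in SMD.

Toluene lowers the barrier by 1.2 kcal/mol in the conductor-like model and lowers it by 1.2 kcal/mol in SMD.

Acetonitrile leaves the barrier 1.1 kcal/mol below where toluene leaves it, both in the conductor-like model.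

By charge is meant the IAO charge.

The labelled atoms are, as drawn in the reactant, the imine carbon C1, the imine nitrogen N6, the alkene carbons C3 and C9, the ester oxygen O7 and the acetyl carbon C5: at them N6-C5 forms, O7-C5 breaks, C1-C3 rises to a double bond, C9-O7 rises to a double bond, N6-C1 drops to a single bond and C3-C9 drops to a single bond.

At the transition state the labelled atoms bear about as much charge, signs aside, as at the reactant end of the path.

Take 100 steps computed alike whose labelled atoms bear about as much charge, signs aside, at the transition state: acetonitrile in the conductor-like model lowers the barrier in 55 of them, leaves it about the same in 33 and raises it in 12; this step is among the 55 with the lower barrier; in SMD acetonitrile lowers this step's barrier.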